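The step as drawn is `[BH3-:1][NH3+:7].N#Cc1cccc([C:2](C2CC2)=[O:8])c1>>[BH2:1][NH2:7].N#Cc1cccc([C@@H:2](C2CC2)[OH:8])c1`. As drawn, from left to right, this step is a transfer of two hydrogens from an amine borane to a carbonyl group. The amine borane `[BH3-:1][NH3+:7]` has a single bond between B1 and N7 and no carbon substituent on either atom. B1 bears three hydrogens, among them H1, and carries a formal negative charge; N7 bears three hydrogens, among them H7, and carries a formal positive charge. The carbonyl partner `N#Cc1cccc([C:2](=[O:8])C2CC2)c1` is a ketone. Its carbonyl carbon C2 bears no hydrogen: besides the double bond to O8, it holds a cyclopropyl group and a benzene ring. The cyclopropyl group is a ring of three carbons, attached to the carbonyl carbon through one of them. The benzene ring carries a cyano group meta to the carbonyl carbon, with one ring carbon between the two substituted positions. O8 bears no hydrogen as drawn and is bonded to C2 alone. Two bonds must break and two must form. On the amine borane, the B1-H1 bond breaks and the H7-N7 bond breaks. On the ketone, the H1-C2 bond forms and the H7-O8 bond forms, and C2-O8 drops to a single bond. The other two hydrogens on B1 and the other two on N7 stay in place, and B1-N7 is drawn with a single line on both sides. New in `N#Cc1cccc([C@H:2]([OH:8])C2CC2)c1` is an alcohol group: O8 now bears the former H7, and C2 is a stereocentre bearing the former H1, drawn with one defined configuration. New in `[BH2:1][NH2:7]` is a neutral molecule in which B1 and N7 each bear two hydrogens and neither carries a formal charge. On geometries from B3LYP-D3(BJ)/def2-SVP throughout: electronic energies in the gas phase, with barriers from the separated molecules. At M06-2X/def2-TZVP this step's barrier is 5.9 kcal/mol, at ωB97M-V/def2-TZVP 7.6 kcal/mol: a move by +1.7 kcal/mol. Among the 41 steps of its class computed alike the median move is +2.1 kcal/mol; between +1.7 kcal/mol and +2.3 kcal/mol lie eight of ten: this step lies at the lower edge of that span. For a next step of this class computed alike: add the class's median to the barrier at M06-2X/def2-TZVP and allow for 0.4 kcal/mol: in eight of ten or more of these steps the sum lay that near the barrier at ωB97M-V/def2-TZVP. This step's own sum, 8.0 kcal/mol, misses its barrier at ωB97M-V/def2-TZVP by 0.4 kcal/mol: within the allowance; without the median added the miss is 1.7 kcal/mol; this step is one of the 41 steps counted.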